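In `[H]/N=[CH:1]\[C:9](=C)C.C[C:7](=O)[NH2:5]>>C=[C:9](C)[C:7](C)=O.[H]/N=[CH:1]\[NH2:5]`, the bonds to be made are C7-C9 and N5-C1, and the bonds to be broken are C9-C1 and C7-N5. What is called its class here: steps of two public data sets, computed anew, whose bonds form, break and change in order between the same elements and in the same pattern as this one's. The imine `[H]/N=[CH:1]\[C:9](=C)C` carries one hydrogen on its nitrogen. Its imine carbon, C1, bears a hydrogen and is joined by a single bond to C9. C9 is an alkene carbon: it bears a methyl group and is doubly bonded to a terminal methylene. The second reactant, `C[C:7]([NH2:5])=O`, is acetamide. Its carbonyl carbon, C7, bears a methyl group and a doubly bonded oxygen and is joined by a single bond to N5, an amino nitrogen with two hydrogens. All the species are neutral, and the reacting atoms bear no formal charge. Each of the carbons C1 and C7 exchanges one single-bonded partner for another: C9 passes from C1 to C7, and N5 passes from C7 to C1. No hydrogen moves. The double bonds of the imine, the alkene and the carbonyl group stand in reactants and products alike. C9 keeps its methyl group and its methylene, and N5 keeps its two hydrogens. At the saddle point the reacting atoms C1, C9, C7 and N5 form a ring of four atoms. The new C7-C9 bond gives the ketone `C=[C:9](C)[C:7](C)=O`, in which C7 bears a methyl group, the oxygen and C9. The new N5-C1 bond gives formamidine, `[H]/N=[CH:1]\[NH2:5]`, in which C1 bears a hydrogen, the imine nitrogen and N5. Counted from the separated molecules: electronic energies, gas phase, geometries from B3LYP-D3(BJ)/def2-SVP throughout. 86.8 kcal/mol at B3LYP/def2-SVP, 78.6 kcal/mol at B3LYP-D3(BJ)/def2-SVP: this step's barrier moves by -8.2 kcal/mol between the two. Over 34 steps of the class, computed alike, that change has a median of -8.1 kcal/mol; its middle eight tenths run from -9.6 kcal/mol to -6.8 kcal/mol: this step lies inside that span. A next step of this class computed alike: its barrier at B3LYP/def2-SVP plus the class's median, give or take 1.5 kcal/mol, is what to expect at B3LYP-D3(BJ)/def2-SVP: it held in eight of ten or more of these steps. For this step the sum is 78.7 kcal/mol and the barrier at B3LYP-D3(BJ)/def2-SVP 78.6 kcal/mol: 0.1 kcal/mol apart, within the allowance; with nothing added the two barriers lie 8.2 kcal/mol apart; this step is itself among the 34 steps counted.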